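The groups around the reacting atoms can be read off the reaction as drawn: `CC(C)(C)[C:3](=O)[O:8]/[C:7](C)=[CH:5]\[C:9](C(F)(F)F)=[O:4]>>CC(C)(C)[C:3](=O)[O:4]/[C:9](C(F)(F)F)=[CH:5]\[C:7](C)=[O:8]`. The starting molecule is an ester whose acyl carbon C3 carries a tert-butyl group and a carbonyl oxygen, and whose third bond runs to O8. O8 sits on the alkene carbon C7, which also bears a methyl group. The carbon-carbon double bond runs from C7 to C5, a carbon with one hydrogen. C5 is joined to C9, a ketone carbon that bears a trifluoromethyl group and the carbonyl oxygen O4. The chain of O8, C7, C5, C9 and O4 links the two oxygens, and the acyl group stands on its O8 end. In the reaction the acyl group passes to the other end of this chain: O4-C3 forms and O8-C3 breaks. Within the chain, C7-O8 rises to a double bond, O4-C9 drops to a single bond, C9-C5 rises to a double bond and C5-C7 drops to a single bond. The product is an isomeric ester: O4 now carries the acyl group on the alkene carbon C9, and O8 is the carbonyl oxygen of a methyl ketone at C7.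

For this reaction's class there is a card (a summary in numbers, counted over reactions of one class), made from 35 reactions that we computed ourselves; as drawn, each is a 1,5-shift of an acyl group between the two oxygens of an enol ester of a 1,3-dicarbonyl compound; they all start from an enol formate, acetate or other ester formed at the acetyl group of a 1,3-diketone, or an enol acetate formed at the formyl group of a 3-oxoaldehyde; in all they have 14 to 23 non-hydrogen atoms. All energies here are electronic, at ωB97M-V/def2-TZVP//B3LYP-D3(BJ)/def2-SVP in the gas phase, and a barrier is measured from the minimum at the reactant end of the path. The card's barriers have a median of 14.5 kcal/mol; eight of ten lie between 12.4 kcal/mol and 16.6 kcal/mol. The card checks itself: one member is left out and estimated by the median of the rest, and so each in turn; the mean miss is 1.1 kcal/mol, and 77% of the members are met within two kcal/mol. Estimated from the other members alone, this reaction's barrier is 14.5 kcal/mol. This reaction's own calculation finds a barrier of 14.5 kcal/mol. This barrier lies inside the span in which eight of ten of the card's barriers lie. The estimate meets the calculated barrier to the tenth; the card's mean error is 1.1 kcal/mol. At the saddle point, the card has O4-C3 between 1.67 Å and 1.78 Å in eight of ten reactions and estimates 1.75 Å; calculated: 1.82 Å; the card has O8-C3 between 1.68 Å and 1.80 Å in eight of ten reactions and estimates 1.76 Å; calculated: 1.82 Å.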